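`[CH3:1][CH3:5].CC=[C:9]=[NH:7]`

The bonds of this step change within a ring of six reacting atoms at the saddle point, H1, C1, C5, H5, C9 and N7, in the reaction `[CH3:1][CH3:5].CC=[C:9]=[NH:7]>>[CH2:1]=[CH2:5].C/C=[CH:9]\[NH2:7]`. A carbon-hydrogen bond forms, a hydrogen-nitrogen bond forms, two carbon-hydrogen bonds break, a carbon-carbon single bond becomes a double bond and a carbon-nitrogen double bond becomes a single bond: this step and the other members of its class, steps that start from two molecules, taken from a public data set and computed anew, share this pattern of bonds. Membership goes by the changing bonds and by which of them share an atom, not by what else the molecules bear; the largest member has 9 non-hydrogen atoms.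

One partner is ethane, `[CH3:1][CH3:5]`, whose carbons C1 and C5 are joined by a single bond and each bear three hydrogens; H1 is one of those on C1, and H5 is one of those on C5. The other partner is a ketenimine, `CC=[C:9]=[NH:7]`. Its carbon C9 carries no hydrogen and is double-bonded both to N7 and to a carbon that bears one hydrogen and a methyl group. N7 carries one hydrogen. The two hydrogens that change partner stand on the adjacent carbons C1 and C5, and the atoms that receive them, N7 and C9, are adjacent too. C1-H1 and C5-H5 break, while N7-H1 and C9-H5 form. C5-C1 rises to a double bond, and N7-C9 drops to a single bond. The products are ethene, `C=C`, and the enamine `C/C=[CH:9]\[NH2:7]`, whose nitrogen N7 is now an amino nitrogen bearing two hydrogens and whose carbon C9 now bears one hydrogen.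

Both barriers count from the separated molecules, at B3LYP-D3(BJ)/def2-SVP, with geometries and harmonic frequencies of that level, as ideal gases at 298.15 K and 1 atm each; in this class two molecules meet at the saddle point. Zero-point energy, thermal enthalpy and entropy all change on the way up; the first two changes, and minus the temperature times the third, make the electronic barrier a free energy of activation. The electronic barrier of this step, 44.6 kcal/mol, becomes 52.5 kcal/mol in free energy: the correction amounts to +7.9 kcal/mol. By itself the entropy term is +11.7 kcal/mol: two molecules that moved freely are one unit at the saddle point, and that motion is now vibration. The class is counted over 43 steps: their median correction is +8.6 kcal/mol, and four in five of them fall between +7.4 kcal/mol and +9.4 kcal/mol; the step told here lies inside that range. With only the electronic barrier of a further step in hand: add 8.6 kcal/mol, keep 1.2 kcal/mol as margin; at least four of five counted steps lay inside. This step's own sum, 53.2 kcal/mol, misses the computed 52.5 kcal/mol by 0.7 kcal/mol: inside the margin. B3LYP-D3(BJ)/def2-SVP puts this step's electronic barrier too low: on the same geometries ωB97M-V/def2-TZVP gives 53.4 kcal/mol.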